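`C/[N+:2]([CH2-:4])=[CH:1]\[C:8](C)=O.FC(F)(F)OC[C:9]#[CH:5]`

Let's begin with what is drawn on the board. C1 carries an acetyl group, joined through C8, and a double bond to N2. N2 bears a methyl group, a formal positive charge and the methylene end C4, which has the formal negative charge. In the other molecule, C5 is the terminal carbon of the triple bond, and C9 carries the trifluoromethoxymethyl group. We write the step out in full: `C/[N+:2]([CH2-:4])=[CH:1]\[C:8](C)=O.FC(F)(F)OC[C:9]#[CH:5]>>C[N:2]1[CH2:4][CH:5]=[C:9](COC(F)(F)F)[C@@H:1]1[C:8](C)=O`

The step drawn here, read from left to right, is a 1,3-dipolar cycloaddition of an azomethine ylide to an alkyne.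

Bonds C1-C9 and C4-C5 form in this step. The product is drawn with a five-membered ring. The saddle point we follow is the one with the acetyl carbonyl group s-cis to the reacting C1-N2 double bond.

What would we guess from these structures alone? One would expect the acetyl group to spread the negative charge and to leave the ylide somewhat less reactive. The forecaster reasoned that the trifluoromethoxymethyl group would activate the alkyne only weakly. It concluded that the barrier should lie somewhat above that of an unstabilized ylide. For the energy of the whole step, the forecaster reasoned that the ylide would be a high-energy species and that the new ring would restore a normal amine. It also expected the exchange of the alkyne pi bond for two sigma bonds to release energy.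

So how high is the climb? The level is ωB97M-V/def2-TZVP//B3LYP-D3(BJ)/def2-SVP in the gas phase, the energies are given in electronic energy and a barrier is counted from the separated molecules, unless something else is named. The calculation assigns the step a 1.7 kcal/mol barrier above the separated molecules, in electronic energy at ωB97M-V/def2-TZVP//B3LYP-D3(BJ)/def2-SVP in the gas phase.

The blind forecast of 10.0 kcal/mol for the barrier in electronic energy above the separated molecules at ωB97M-V/def2-TZVP//B3LYP-D3(BJ)/def2-SVP in the gas phase proved 8.3 kcal/mol too high.

Move the zero and the same saddle point stands at a 9.2 kcal/mol barrier above the complex of the two partners, in electronic energy at ωB97M-V/def2-TZVP//B3LYP-D3(BJ)/def2-SVP in the gas phase.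

Now we go through the kinds of energy, back on the separated molecules. Next on the board goes a 2.7 kcal/mol barrier above the separated molecules, in electronic energy with zero-point energy at ωB97M-V/def2-TZVP//B3LYP-D3(BJ)/def2-SVP in the gas phase. Beside it we write a 2.4 kcal/mol barrier above the separated molecules, in enthalpy at ωB97M-V/def2-TZVP//B3LYP-D3(BJ)/def2-SVP in the gas phase.

The free energy of activation is the difference in free energy between the reactants and the saddle point, the quantity that governs the rate at a given temperature.

The harmonic treatment comes first, with a 15.1 kcal/mol barrier above the separated molecules, in free energy (harmonic, 1 atm) at ωB97M-V/def2-TZVP//B3LYP-D3(BJ)/def2-SVP in the gas phase. Treating the low modes after Grimme, we have a 16.2 kcal/mol barrier above the separated molecules, in free energy (low modes after Grimme, 1 atm) at ωB97M-V/def2-TZVP//B3LYP-D3(BJ)/def2-SVP in the gas phase. A change of standard state brings us to a 13.2 kcal/mol barrier above the separated molecules, in free energy (harmonic, 1 M) at ωB97M-V/def2-TZVP//B3LYP-D3(BJ)/def2-SVP in the gas phase. With both changes in place, the entry is a 14.3 kcal/mol barrier above the separated molecules, in free energy (low modes after Grimme, 1 M) at ωB97M-V/def2-TZVP//B3LYP-D3(BJ)/def2-SVP in the gas phase.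

Where does the step lead? The path closes with a reaction energy that comes to -66.7 kcal/mol between the minima at the two ends of the path, in electronic energy at ωB97M-V/def2-TZVP//B3LYP-D3(BJ)/def2-SVP in the gas phase. We also note a reaction energy that comes to -60.3 kcal/mol between the minima at the two ends of the path, in electronic energy at B3LYP-D3(BJ)/def2-SVP in the gas phase. The last entry is a reaction energy that comes to -79.2 kcal/mol between the separate, relaxed molecules of the two sides, in electronic energy at ωB97M-V/def2-TZVP//B3LYP-D3(BJ)/def2-SVP in the gas phase.

The blind forecast of -60.0 kcal/mol for the reaction energy in electronic energy between the separate, relaxed molecules of the two sides at ωB97M-V/def2-TZVP//B3LYP-D3(BJ)/def2-SVP in the gas phase proved 19.2 kcal/mol too high.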